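Let us read `Br/[CH:7]=[CH:8]/[CH:6]=[CH2:4].O=C(C(F)(F)F)[C:2]1=[CH:3]CCC1>>O=C(C(F)(F)F)[C@:2]12CCC[C@H:3]1[CH2:4][CH:6]=[CH:8][C@@H:7]2Br` from the groups on its reacting atoms. C7 carries the bromine and ends the diene chain, and C4 at the other end is a bare methylene. C2 carries the trifluoroacetyl group and belongs to the five-membered ring. C3, joined to it by the double bond, carries one hydrogen and sits in the same ring. Two bonds form, C4-C3 and C7-C2.

The step drawn here, read from left to right, is a Diels-Alder reaction. The group on the reacting carbon of the ring sits under the diene's two inner atoms, and the ring that holds the reacting double bond points away from them.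

How high should this climb be from the structures alone? The forecaster reasoned that the trifluoroacetyl group would make the cyclopentene partner activated and poor in electrons. It thought the bromine-bearing diene a modest donor. It reasoned that C2 would become fully substituted and C3 a branch point, and it concluded that this would cancel part of the activation. It expected the barrier to sit a little below that of an unactivated parent reaction. The forecaster argued that two pi bonds turning into two sigma bonds would release a great deal of energy. It expected the fused five-membered ring, the quaternary centre and the lost conjugation of the trifluoroacetyl group to reduce that gain.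

We now fix our common footing: unless the sentence names something else, read every energy as electronic energy at ωB97M-V/def2-TZVP on geometries from B3LYP-D3(BJ)/def2-SVP in the gas phase and every barrier as measured from the separated molecules. For this saddle point the calculation gives a barrier that comes to 15.7 kcal/mol above the separated molecules, in electronic energy at ωB97M-V/def2-TZVP//B3LYP-D3(BJ)/def2-SVP in the gas phase. The blind forecast of 21.0 kcal/mol for the barrier in electronic energy above the separated molecules at ωB97M-V/def2-TZVP//B3LYP-D3(BJ)/def2-SVP in the gas phase came out 5.3 kcal/mol too high.

That one saddle point carries other numbers too, so we walk through the kinds of energy, starting from the bare electronic value. Zero-point energy brings us to a barrier that comes to 17.6 kcal/mol above the separated molecules, in electronic energy with zero-point energy at ωB97M-V/def2-TZVP//B3LYP-D3(BJ)/def2-SVP in the gas phase. Enthalpy gives a barrier that comes to 16.7 kcal/mol above the separated molecules, in enthalpy at ωB97M-V/def2-TZVP//B3LYP-D3(BJ)/def2-SVP in the gas phase. In free energy we reach a barrier that comes to 32.1 kcal/mol above the separated molecules, in free energy (harmonic, 1 atm) at ωB97M-V/def2-TZVP//B3LYP-D3(BJ)/def2-SVP in the gas phase. The treatment of low modes after Grimme places each vibration's entropy between that of a harmonic oscillator and that of a free rotor, the softer the vibration the closer to the rotor, and it leaves zero-point energy and enthalpy harmonic. That treatment yields a barrier that comes to 32.7 kcal/mol above the separated molecules, in free energy (low modes after Grimme, 1 atm) at ωB97M-V/def2-TZVP//B3LYP-D3(BJ)/def2-SVP in the gas phase. The change of standard state then gives a barrier that comes to 30.8 kcal/mol above the separated molecules, in free energy (low modes after Grimme, 1 M) at ωB97M-V/def2-TZVP//B3LYP-D3(BJ)/def2-SVP in the gas phase.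

Now we keep the geometries and change the level. One set of structures, the saddle point and the minima on both sides as optimised at B3LYP-D3(BJ)/def2-SVP, gives a barrier in electronic energy above the separated molecules in the gas phase of 7.8 kcal/mol at B3LYP-D3(BJ)/def2-SVP, 21.7 kcal/mol at B3LYP/6-31G(d), 13.4 kcal/mol at B3LYP-D3(BJ)/def2-TZVP, 11.8 kcal/mol at ωB97X-D/def2-SVP and 15.7 kcal/mol at ωB97M-V/def2-TZVP.

Last comes a continuum solvent on the board. Going from the gas phase to the SMD (solvation model based on density) continuum model of acetonitrile at B3LYP-D3(BJ)/def2-SVP, in electronic energy, moves the barrier, counted from the separated molecules, by 0.2 kcal/mol: the two values count as about the same.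

Where does the step lead? The path ends in a reaction energy of -34.0 kcal/mol between the minima at the two ends of the path, in electronic energy at ωB97M-V/def2-TZVP//B3LYP-D3(BJ)/def2-SVP in the gas phase. The blind forecast of -31.0 kcal/mol for the reaction energy in electronic energy between the separate, relaxed molecules of the two sides at ωB97M-V/def2-TZVP//B3LYP-D3(BJ)/def2-SVP in the gas phase came out 9.7 kcal/mol too high.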